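`CC(=O)/[CH:3]=[N+:2](/C)[O-:6].CC[C:8]#[CH:7]>>CC[C:8]1=[CH:7][C@@H:3](C(C)=O)[N:2](C)[O:6]1`

`CC(=O)/[CH:3]=[N+:2](/C)[O-:6].CO[C:8]#[CH:7]>>CO[C:8]1=[CH:7][C@@H:3](C(C)=O)[N:2](C)[O:6]1`

Each of the two reactions drawn here, read from left to right, is a 1,3-dipolar cycloaddition of a nitrone to an alkyne.

What stays the same in the ethyl member and the methoxy member is the nitrone, a chain of O6, N2 and C3 with a formal negative charge on O6 and a formal positive charge on N2. N2 also carries a methyl group and is double-bonded to C3, and C3 carries a hydrogen and an acetyl group. The partner in each is a terminal alkyne whose triple bond joins C7, which bears a hydrogen, to C8. In both reactions two bonds form, C3-C7 and O6-C8, and no bond breaks as drawn. C3-N2 drops to a single bond, and C7-C8 drops to a double bond. The one group that is changed stands on C8: an ethyl group, bound through carbon, in the ethyl member, and a methoxy group, bound through its oxygen, in the methoxy member. C8 is itself a reacting atom, one end of the new bond O6-C8. Each product is a neutral ring of five atoms, running O6, N2, C3, C7, C8, with the double bond between C7 and C8. The ring keeps the methyl group on N2, the acetyl group on C3, and the ethyl or methoxy group on C8.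

The energies at both levels rest on the geometries optimised at B3LYP-D3(BJ)/def2-SVP; which barrier is the lower is said only for gaps over 1.0 kcal/mol; the barriers are given in electronic energy, in the gas phase; for either member a barrier is the height above the separated molecules.

The ethyl member comes to a barrier of 7.9 kcal/mol at B3LYP-D3(BJ)/def2-SVP, the methoxy member to one of 5.7 kcal/mol; between the two lies a gap of 2.2 kcal/mol, the methoxy member being the lower.

At B3LYP-D3(BJ)/def2-TZVP, the ethyl member has a barrier of 12.0 kcal/mol and the methoxy member one of 10.1 kcal/mol; the methoxy member's is the lower by 1.9 kcal/mol.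

From B3LYP-D3(BJ)/def2-SVP to B3LYP-D3(BJ)/def2-TZVP the ethyl member's barrier moves by +4.1 kcal/mol and the methoxy member's by +4.4 kcal/mol: the gap (the methoxy member's barrier less the ethyl member's) goes from -2.2 kcal/mol to -1.9 kcal/mol and so moves by 0.3 kcal/mol.

With 438 pairs of 420 reactions of this class counted, the same change of level moves a barrier by 4.9 kcal/mol in the median and a pair's gap by 0.4 kcal/mol, sizes without sign; eight of ten gaps move by 0.8 kcal/mol or less; of the 285 pairs with a called gap at B3LYP-D3(BJ)/def2-SVP the order is the same at B3LYP-D3(BJ)/def2-TZVP for 253, the other way round for none and too close to call for 32; this pair is among those counted.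

With a further pair of the class in view, carry the gap over from B3LYP-D3(BJ)/def2-SVP to B3LYP-D3(BJ)/def2-TZVP unchanged and allow 0.8 kcal/mol, which covers eight cases of ten; against a gap's 0.4 kcal/mol, a barrier's own median move is 4.9 kcal/mol: twice as much or more; the 0.8 kcal/mol comes from the spread of the gaps' moves and says nothing of the error of either level.

Here the gap moves by 0.3 kcal/mol, which is within the allowance of 0.8 kcal/mol; the order of the two holds, with the methoxy member the lower at B3LYP-D3(BJ)/def2-SVP as at B3LYP-D3(BJ)/def2-TZVP.

How often such an estimate holds was counted on some computed cases of the class; for further cases it may hold less often.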